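The question is how high the barrier is for adding a carbon-hydrogen bond of ethane `C[CH3:2]` across `[H]/N=C(N)/C(C)=C\C`, and how far that number differs from level to level.

In `[H]/[N:3]=[C:8](N)/[C:7](C)=[CH:1]\C`, N3 carries one hydrogen and is double-bonded to C8, and C8 also carries an amino group. C8 is joined to C7, which carries a methyl group and is double-bonded to C1. C1 carries a hydrogen and a methyl group. Ethane brings C2, which carries a methyl group and three hydrogens, one of them H2.

The product is `C[CH2:2][CH:1](C)[C:7](C)=[C:8](N)[NH2:3]`. C1-C2 forms, N3-H2 forms and C2-H2 breaks. C8-N3 drops to a single bond, C8-C7 rises to a double bond and C1-C7 drops to a single bond. At the saddle point, the reacting atoms C1, C2, H2, N3, C8 and C7 form a ring of six atoms.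

The saddle point and the minima on both sides were optimised at B3LYP-D3(BJ)/def2-SVP, and every other level here is a single point on those structures. How far does the barrier shift at B3LYP/def2-SVP, and how far at ωB97M-V/def2-TZVP? What barrier does each level give?

Energies are given in electronic energy at B3LYP-D3(BJ)/def2-SVP in the gas phase, unless something else is named, and a barrier is counted from the separated molecules. The shifts come next. At B3LYP-D3(BJ)/def2-SVP, in electronic energy, the D3(BJ) dispersion term lowers the barrier, counted from the separated molecules, by 7.6 kcal/mol. One further single point remains. In electronic energy in the gas phase, the change from B3LYP-D3(BJ)/def2-SVP to ωB97M-V/def2-TZVP//B3LYP-D3(BJ)/def2-SVP raises the barrier, counted from the separated molecules, by 7.5 kcal/mol.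

Now the barriers themselves. Keeping the structures of the saddle point and of the minima on both sides as B3LYP-D3(BJ)/def2-SVP gave them, the barrier in electronic energy above the separated molecules in the gas phase is 47.2 kcal/mol at B3LYP-D3(BJ)/def2-SVP, 54.8 kcal/mol at B3LYP/def2-SVP and 54.8 kcal/mol at ωB97M-V/def2-TZVP.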